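`[Pd+:6]([c:2]1ccc(C(=O)NC(c2ccccc2)c2ccccc2)c[n+]1[O-])(<-[P:5](C(C)C)(C(C)C)C(C)C)<-[OH:4][B-:3]1(OCCO1)[c:1]1ccc(cc1)F>>[Pd:6](<-[P:5](C(C)C)(C(C)C)C(C)C)([c:2]1ccc(C(NC(c2ccccc2)c2ccccc2)=O)c[n+]1[O-])([c:1]1ccc(F)cc1)<-[OH:4][B:3]1OCCO1` Start at the far end, with the diphenylmethyl group on the amide nitrogen, and walk toward the metal. The amide carbon hangs on a pyridine ring whose nitrogen carries an oxide, and the ring carbon beside that nitrogen is C2, bonded to Pd6. Pd6 also holds P5. P5 belongs to triisopropylphosphine. The hydroxyl O4 links Pd6 to the negatively charged B3, which also carries both oxygens of an ethanediol ring and the fluorophenyl ring through C1. At the start C1 is bound to B3 and already reaches the fourth site on Pd6. What kind of step is this? As drawn, the step is a transmetalation from boron to palladium. Which atom moves? C1 leaves B3 for Pd6. Only this step of the coupling was computed, starting from the bound boronate. Where do the figures come from? The origin of both energies and geometries is a neural network potential named OrbMol v2.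

The forecaster, given only the drawing, read Pd6 as a cationic, T-shaped centre with C1 already leaning on the vacant site opposite P5, which left the ring of Pd6, O4, B3 and C1 preorganised. Little reorganisation seemed necessary, and the forecaster took the barrier to be mainly the cost of stretching C1-B3 while the fluoroaryl ring tilted its ipso carbon toward the metal. The boronate carbon looked like a good nucleophile and the metal like a sharpened electrophile, yet the strained ring and the placing of C1 opposite a strongly donating phosphine counted against them, and the forecaster settled on a modest barrier. At the saddle point the forecaster pictured Pd6-C1 as nearly formed but still longer than an ordinary metal-aryl bond, with C1-B3 well stretched in a fairly early to central transfer. For the end the forecaster reasoned that B3 turned planar and neutral, a strong metal-aryl bond replaced a weak contact, and the separated charges collapsed, which made the step clearly downhill in the gas phase.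

Now for the calculation. Barriers count from the starting form, in gas-phase electronic energy, except where stated. It gives a barrier of 11.1 kcal/mol in electronic energy. One starting conformer stands behind the barrier. On the barrier in electronic energy the forecaster gave 11.0 kcal/mol, which is 0.1 kcal/mol too low. The same top carries 10.3 kcal/mol as the free energy of activation at 298 K (Grimme's treatment of low modes) and 13.1 kcal/mol in electronic energy for the reverse step. Counted from the start, the final form is 2.0 kcal/mol lower in electronic energy. In free energy at 298 K, the end minus the start is -2.9 kcal/mol. For the end minus the start in electronic energy the forecast was -13.0 kcal/mol, 11.0 kcal/mol too low. The potential was trained to match ωB97M-V/def2-TZVPD. And the geometry at the top? At the top the four atoms on Pd6 pair off, C1 across from P5 and O4 across from C2. The angle C2-Pd6-O4 reads 167° at the top, against 171° at the outset and 170° at the finish. At the outset the angle C1-Pd6-O4 is 70°, at the top 80°, at the finish 89°. Pd6-O4 moves from 2.11 Å at the outset to 2.15 Å at the top. At the outset B3-O4 is 1.57 Å, at the top 1.46 Å, at the finish 1.39 Å. Pd6-C2 moves from 1.97 Å at the outset to 1.97 Å at the top and to 1.96 Å at the finish. At the outset Pd6-C1 is 2.33 Å, at the top 2.14 Å, at the finish 2.04 Å. The guess of 2.20 Å for the forming bond at the transition state proved 0.06 Å too long. C1-B3 is 1.64 Å at the outset and 2.01 Å at the top. The guess for the breaking bond at the saddle point, 1.88 Å, was 0.13 Å too short.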